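`CC(C)[C:5]1=[CH:4][C:7](C)(C)[S:6][CH:1]=[CH:9]1`

Notes to self, straight off the drawing: C7 carries two methyl groups and is bonded to S6 and C4; C5, next to C4, carries an isopropyl group; C4, C1 and C9 have one hydrogen each; S6 carries no hydrogen or other group. The step as drawn: `CC(C)[C:5]1=[CH:4][C:7](C)(C)[S:6][CH:1]=[CH:9]1>>CC(C)/[C:5]([CH:4]=[C:7](C)C)=[CH:9]/[CH:1]=[S:6]`

The step drawn here, read from left to right, is a six-electron ring opening of a 2H-thiopyran, in which the bond from sulfur to the saturated ring carbon breaks, to an open-chain thiocarbonyl compound with a cis middle double bond.

The left molecule is a six-membered ring of five carbons and one sulfur. The right molecule has no ring: its backbone runs S6, C1, C9, C5, C4, C7, with S6 as a terminal thiocarbonyl sulfur on C1 and C7 as the other chain end. S6-C7 breaks, and no new connection between atoms appears on the product side. The double bonds are redrawn: S6-C1 rises to a double bond, C7-C4 rises to a double bond and C5-C9 rises to a double bond, while C4-C5 drops to a single bond and C9-C1 drops to a single bond. C7, a saturated carbon on the left, is an alkene carbon on the right with no hydrogen on it, and S6 has C1 as its one neighbour.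

Each reaction energy is taken between the reactant and the product, each at its lowest located minimum; the comparison is of electronic energies in the gas phase; the geometries come from B3LYP-D3(BJ)/def2-SVP and stay the same at both levels. From B3LYP/def2-SVP to B3LYP-D3(BJ)/def2-SVP this step's reaction energy goes from 11.1 kcal/mol to 13.5 kcal/mol; that is a shift of +2.4 kcal/mol. In this class, with 290 steps counted, the same change of level shifts the reaction energy by +2.7 kcal/mol in the median, by +1.4 kcal/mol to +4.0 kcal/mol in eight of ten; among those counted, this step lies inside that span. For a further step of this class, its reaction energy at B3LYP/def2-SVP plus 2.7 kcal/mol stands for the one at B3LYP-D3(BJ)/def2-SVP, give or take 1.3 kcal/mol, as far as that span reaches from the median; it is the shift's spread that the margin measures: how near either level comes to the true value is another matter. On this step: 11.1 kcal/mol plus 2.7 kcal/mol gives 13.8 kcal/mol; the calculation at B3LYP-D3(BJ)/def2-SVP has 13.5 kcal/mol, 0.3 kcal/mol away, inside the margin.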